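`COC(=O)Oc1c[cH:8][cH:9][cH:1][c:11]1[O:10][CH2:2][CH:6]=[CH2:4]>>COC(=O)OC1=C[CH:8]=[CH:9][C@@H:1]([CH2:4][CH:6]=[CH2:2])[C:11]1=[O:10]`

`COCc1c[cH:8][cH:9][cH:1][c:11]1[O:10][CH2:2][CH:6]=[CH2:4]>>COCC1=C[CH:8]=[CH:9][C@H:1]([CH2:4][CH:6]=[CH2:2])[C:11]1=[O:10]`

The two reactions shown share their class: either one, taken from left to right as drawn, is a Claisen-type [3,3]-sigmatropic rearrangement of an allyl vinyl or allyl aryl ether, sulfide or amine.

The single change between the two structures is one ring substituent: the methoxycarbonyloxy member carries a methoxycarbonyloxy group where the methoxymethyl member carries a methoxymethyl group. On the left-hand side of each reaction stands a benzene ring with two neighbouring substituents: that group, on an unlabelled ring carbon, and on C11 the oxygen O10, which links the ring to the allyl chain through C2. On the right-hand side of each reaction stands a cyclohexadienone, a six-membered ring ketone with C11 as its carbonyl carbon. Its ring carbon C1 has one hydrogen and the allyl chain, now attached through C4. The right-hand side has the new bond C1-C4, and O10-C2 is lost. C11-O10 rises to a double bond, C2-C6 rises to a double bond, and C9-C8 rises to a double bond. C6-C4 drops to a single bond, C1-C11 drops to a single bond, and C1-C9 drops to a single bond. The unlabelled ring carbon that carries the changed group is bonded to C11 on both sides, so the group sits next to an atom whose bonds change. On the left-hand side this carbon belongs to the benzene ring. On the right-hand side it is an alkene carbon, double-bonded to the unlabelled ring carbon beside C8 and joined to the carbonyl carbon C11.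

The level B3LYP-D3(BJ)/def2-SVP and electronic energy are common to the four reaction energies; a difference of 1.0 kcal/mol or less is too close to call; above that, the lower reaction energy is the more negative or less positive one; the same structures, those optimised in the gas phase, are used in both media; one definition serves both members: right-hand side less left-hand side, taken between the reactant and the product, each at its lowest located minimum.

Taken in the gas phase, the reaction energy is 10.0 kcal/mol in the methoxycarbonyloxy member's case and 8.9 kcal/mol in the methoxymethyl member's; the methoxymethyl member's reaction energy is the lower of the two, by 1.1 kcal/mol.

In a conductor-like polarizable continuum model of toluene, 9.3 kcal/mol is computed as the reaction energy of the methoxycarbonyloxy member, 8.4 kcal/mol as that of the methoxymethyl member; neither is named as the lower, since 0.9 kcal/mol is too close to call.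

Subtracting the methoxycarbonyloxy member's reaction energy from the methoxymethyl member's gives the energy of a formal exchange: the methoxymethyl member's reaction forwards, the methoxycarbonyloxy member's backwards.

The shifts from the gas phase to the conductor-like model of toluene are -0.7 kcal/mol (the methoxycarbonyloxy member) and -0.5 kcal/mol (the methoxymethyl member); the difference was -1.1 kcal/mol and becomes -0.9 kcal/mol: a change of 0.2 kcal/mol.

From 1,515 reactions of this class 1,477 pairs were formed and counted: this change of medium shifts a reaction energy by 0.6 kcal/mol and the difference within a pair by 0.3 kcal/mol, median sizes; in eight pairs out of ten the difference changes by at most 0.6 kcal/mol; of 1,083 pairs with a lower member in the gas phase, that member is still the lower in the conductor-like model of toluene in 1,015, the other one in none, and the call is too close in 68; that count includes this pair.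

For one more pair from the class, no correction is applied: the difference in the gas phase is taken over in the conductor-like model of toluene, and eight times out of ten that misses by 0.6 kcal/mol or less; in 1,015 of the 1,083 ranked pairs the lower member stays the same; the 0.3 kcal/mol of a difference compares with 0.6 kcal/mol for a reaction energy on its own: at least double; the counts compare one setting with the other and give no verdict on the continuum model.

This pair: a change of 0.2 kcal/mol in the difference, within the 0.6 kcal/mol that covers eight pairs in ten; and a ranking is possible in the gas phase (the methoxymethyl member lower) but not in the conductor-like model of toluene.

How often such an estimate holds was counted on some computed cases of the class; for further cases it may hold less often.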